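Two bonds have to be made in the step `CC[C:5](C)=[N+:2]=[N-:9].C[C:1]#[C:7]C1OCCO1>>CC[C@:5]1(C)[N:2]=[N:9][C:7](C2OCCO2)=[C:1]1C`: C5-C1 forms and N9-C7 forms, and none is drawn as broken outright. As drawn, from left to right, this step is a 1,3-dipolar cycloaddition of a diazo compound to an alkyne. In the diazo compound `CC[C:5](C)=[N+:2]=[N-:9]`, C5 carries an ethyl group and a methyl group and is joined by a double bond to N2, which bears the formal positive charge; N9, at the terminus of the chain, bears the formal negative charge. In the alkyne `C[C:1]#[C:7]C1OCCO1`, C1 carries a methyl group and C7 carries a saturated ring of five atoms with two oxygen atoms. That ring is drawn alike on both sides of the reaction. Each new bond joins an end of the diazo chain to an end of the alkyne: C5 to C1 and N9 to C7.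

The product `CC[C@:5]1(C)[N:2]=[N:9][C:7](C2OCCO2)=[C:1]1C` is a neutral molecule with a new ring of five atoms. Going round that ring one meets C5, N2, N9, C7 and C1. C5-N2 drops to a single bond. C1-C7, a triple bond in the alkyne, is a double bond in the ring, and N2-N9 is drawn double on both sides. C5 now bears four different groups: ethyl, methyl, N2 and C1.

What the structures leave open is the energy of the step and the place of its transition state along the path. Unless the sentence names something else, read every energy as electronic energy at B3LYP-D3(BJ)/def2-SVP in the gas phase and every barrier as measured from the complex of the two partners. In the same way, by bond order is meant the Wiberg bond order in the IAO basis. The pairs to look at are C5 with C1 and N9 with C7, and the point at 3% of the stretch of the path in which the bonds change has an electronic energy at B3LYP-D3(BJ)/def2-SVP in the gas phase of 11.1 kcal/mol above the complex of the two partners, with 2.70 Å for C5-C1 (bond order 0.06), 2.57 Å for N9-C7 (0.06).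

How high is the barrier? The climb comes out as a 16.9 kcal/mol barrier above the complex of the two partners, in electronic energy at B3LYP-D3(BJ)/def2-SVP in the gas phase. Beside it stands a 17.2 kcal/mol barrier above the complex of the two partners, in electronic energy at ωB97M-V/def2-TZVP//B3LYP-D3(BJ)/def2-SVP in the gas phase. Where does the transition state lie? The transition state lies at 32% of the stretch of the path in which the bonds change. How far have the forming bonds come at that saddle point? The two forming bonds have made 25% of their change in bond order at the transition state, on average: by that measure (under 40% early, over 60% late) it is early; where it lies on the way, in per cent of the stretch, is another measure. Along the path the bonds change in one stage.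

Beyond the transition state the bonds to read are C5-C1 and N9-C7, and the point at 96% of the stretch of the path in which the bonds change has an electronic energy at B3LYP-D3(BJ)/def2-SVP in the gas phase of 33.1 kcal/mol below the complex of the two partners, with 1.60 Å for C5-C1 (bond order 0.94), 1.57 Å for N9-C7 (0.97). The path goes on beyond the point at 96% of that stretch: the energy there is still 17.9 kcal/mol above the minimum at the product end of the path. The calculation gives a -51.0 kcal/mol reaction energy between the minima at the two ends of the path, in electronic energy at B3LYP-D3(BJ)/def2-SVP in the gas phase.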